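`CC[C:9](=[O:3])/[C:8](Cl)=[C:4](/C)[O:7][SiH:6](C)C`

The bond to make is O3-Si6 and the bond to break is O7-Si6, and the atoms carry these labels in the reaction as drawn: `CC[C:9](=[O:3])/[C:8](Cl)=[C:4](/C)[O:7][SiH:6](C)C>>CC/[C:9]([O:3][SiH:6](C)C)=[C:8](\Cl)[C:4](C)=[O:7]`. As drawn, from left to right, this step is a 1,5-shift of a silyl group between the two oxygens of a silyl enol ether of a 1,3-dicarbonyl compound. As a synthetic chemist I read the reactant from the silicon end. Si6 carries one hydrogen and two methyl groups, and its one bond to oxygen goes to O7. O7 is the enol ether oxygen, held to C4 by a single bond. C4 also bears a methyl group and is double-bonded to C8. C8 bears the chlorine atom and is joined by a single bond to C9. C9 is the ketone carbon: it carries the ethyl group and holds O3 in a carbonyl double bond. O3 has no other partner in the reactant, and it is the oxygen that has to receive the silicon. The two ends of the chain differ, with ethyl on C9 and methyl on C4, so the product is a different compound from the reactant. Four other bonds change in the same step. C9-C8 rises to a double bond and C4-O7 rises to a double bond. O3-C9 drops to a single bond and C8-C4 drops to a single bond. No bond to the chlorine, the ethyl group, the methyl group on C4 or the groups on silicon changes. The product `CC/[C:9]([O:3][SiH:6](C)C)=[C:8](\Cl)[C:4](C)=[O:7]` is a new silyl enol ether, with the silicon on O3 beside the ethyl end, and its ketone now stands at C4 beside the methyl group. Both barriers are electronic energies in the gas phase, counted from the reactant at its lowest located minimum, on geometries from B3LYP-D3(BJ)/def2-SVP. At M06-2X/def2-TZVP this step's barrier is 8.4 kcal/mol, at ωB97M-V/def2-TZVP 7.0 kcal/mol: a move by -1.4 kcal/mol. The class's own record, 96 steps computed alike: a median move of -1.3 kcal/mol, eight of ten from -1.8 kcal/mol to -0.6 kcal/mol: this step lies inside that span. A next step of this class computed alike: its barrier at M06-2X/def2-TZVP plus the class's median, give or take 0.7 kcal/mol, is what to expect at ωB97M-V/def2-TZVP: it held in eight of ten or more of these steps. On this step itself 8.4 kcal/mol with the median added gives 7.1 kcal/mol, 0.1 kcal/mol from the 7.0 kcal/mol at ωB97M-V/def2-TZVP: within that allowance; with nothing added the two barriers lie 1.4 kcal/mol apart; this step is itself among the 96 steps counted.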